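`C/[CH:3]=[CH:1]/[CH:6]=[O:4].C1C[CH:2]=[CH:7]1`

Start with what sits on the reacting atoms. C3 carries a methyl group, C6 is the aldehyde carbon with O4 as its oxygen, and C2 and C7 are the two alkene carbons of a four-membered ring. The reaction as drawn is `C/[CH:3]=[CH:1]/[CH:6]=[O:4].C1C[CH:2]=[CH:7]1>>C[C@H:3]1[CH:1]=[CH:6][O:4][C@H:2]2CC[C@@H:7]12`. The step drawn here, read from left to right, is a hetero-Diels-Alder reaction of a heterodiene with an alkene. C3-C7 and O4-C2 are new bonds, and they close a six-membered ring. C1-C6 rises to a double bond, while C3-C1, C6-O4 and C7-C2 each drop to a single bond.

The forecaster judged the heterodiene electron-poor and the alkene unactivated. It reasoned that the aldehyde oxygen would be a reluctant end for a new bond. The forecaster thought the carbonyl would have to give up a strong pi bond for a weaker carbon-oxygen bond. The methyl group on C3 should raise the barrier slightly. The forecaster thought the alkene of the four-membered ring would add more easily than an ordinary alkene. The forecaster concluded that the costs should weigh a bit heavier than the help.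

Two pi bonds becoming two sigma bonds should release a clear amount of energy. The forecaster reasoned that losing the carbonyl pi bond would trim that gain. The step was expected to be clearly downhill.

Now to the calculation. The level is ωB97M-V/def2-TZVP//B3LYP-D3(BJ)/def2-SVP in the gas phase, the energies are given in electronic energy and a barrier is counted from the separated molecules, unless something else is named. For the climb to the saddle point, the calculation gives a barrier that comes to 21.4 kcal/mol above the separated molecules, in electronic energy at ωB97M-V/def2-TZVP//B3LYP-D3(BJ)/def2-SVP in the gas phase. The blind forecast of 25.0 kcal/mol for the barrier in electronic energy above the separated molecules at ωB97M-V/def2-TZVP//B3LYP-D3(BJ)/def2-SVP in the gas phase came out 3.6 kcal/mol too high.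

Zero-point energy comes next, with a barrier that comes to 23.3 kcal/mol above the separated molecules, in electronic energy with zero-point energy at ωB97M-V/def2-TZVP//B3LYP-D3(BJ)/def2-SVP in the gas phase. Enthalpy brings a barrier that comes to 22.2 kcal/mol above the separated molecules, in enthalpy at ωB97M-V/def2-TZVP//B3LYP-D3(BJ)/def2-SVP in the gas phase. The harmonic treatment of free energy gives a barrier that comes to 36.0 kcal/mol above the separated molecules, in free energy (harmonic, 1 atm) at ωB97M-V/def2-TZVP//B3LYP-D3(BJ)/def2-SVP in the gas phase. Handling the low modes separately gives a barrier that comes to 36.2 kcal/mol above the separated molecules, in free energy (low modes after Grimme, 1 atm) at ωB97M-V/def2-TZVP//B3LYP-D3(BJ)/def2-SVP in the gas phase.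

The standard state names the reference concentration of every species, for dissolved molecules a molar concentration in place of a gas pressure. On that footing the harmonic treatment gives a barrier that comes to 34.1 kcal/mol above the separated molecules, in free energy (harmonic, 1 M) at ωB97M-V/def2-TZVP//B3LYP-D3(BJ)/def2-SVP in the gas phase. The low-mode treatment gives a barrier that comes to 34.3 kcal/mol above the separated molecules, in free energy (low modes after Grimme, 1 M) at ωB97M-V/def2-TZVP//B3LYP-D3(BJ)/def2-SVP in the gas phase.

So far every count has started from the separated molecules. The two partners also form a complex at the reactant end of the path. Starting there, the calculation finds a barrier that comes to 23.4 kcal/mol above the complex of the two partners, in electronic energy at ωB97M-V/def2-TZVP//B3LYP-D3(BJ)/def2-SVP in the gas phase. The same start in free energy brings a barrier that comes to 28.2 kcal/mol above the complex of the two partners, in free energy (harmonic, 1 M) at ωB97M-V/def2-TZVP//B3LYP-D3(BJ)/def2-SVP in the gas phase. Counted from the complex of the two partners the barrier in electronic energy at B3LYP-D3(BJ)/def2-SVP in the gas phase is 3.7 kcal/mol higher than counted from the separated molecules. The depth of the complex is no sharp number here: in a double-zeta basis close partners borrow each other's basis functions, and that lowers both the complex and the transition state by a few kcal/mol against the separated molecules.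

Now for where the step leads. The path shows a -31.0 kcal/mol reaction energy between the minima at the two ends of the path, in electronic energy at ωB97M-V/def2-TZVP//B3LYP-D3(BJ)/def2-SVP in the gas phase. The two sides show a -32.9 kcal/mol reaction energy between the separate, relaxed molecules of the two sides, in electronic energy at ωB97M-V/def2-TZVP//B3LYP-D3(BJ)/def2-SVP in the gas phase. The blind forecast of -31.0 kcal/mol for the reaction energy in electronic energy between the separate, relaxed molecules of the two sides at ωB97M-V/def2-TZVP//B3LYP-D3(BJ)/def2-SVP in the gas phase came out 1.9 kcal/mol too high, which counts as a hit.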